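The forecaster could see two drawn reactants, the drawn product, the list of bonds that change and the method to be used; it could see no energy, no length and no bond order from the calculation. The reaction is `O/[CH:2]=[CH:7]/O.C[C:3](N)=[O:5]>>C[C@@:3]1(N)[O:5][C@H:7](O)[C@H:2]1O`. In the naming used below, partner A is `O/[CH:2]=[CH:7]/O`, which bears C2 and C7, and partner B is `C[C:3](N)=[O:5]`, which bears C3 and O5. Read off the drawings, each carbon of the double bond in partner A carries a hydroxyl group, and the carbonyl carbon of partner B carries a methyl group and an amino group. The bond C3-C2 forms and the bond O5-C7 forms, so an oxetane ring of four atoms closes in the product. In the drawn product the former double bonds of both partners appear as single bonds of that ring.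

From these structures the forecaster reasoned toward a geometry. It reasoned that the hydroxyl groups should make the alkene carbons nucleophilic. The forecaster judged C3 to be the electrophilic site, and it thought that the amino group would weaken this character. The forecaster expected C2 to attack C3 as the opening event, with positive character gathering on C7 beside its hydroxyl oxygen. O5 would then swing in and close onto C7. The forecaster therefore expected the carbon-carbon contact to be a partly made bond at the saddle point, and it expected the carbon-oxygen contact to be the longer of the two and still largely unmade. On the energy, the forecaster argued that a thermal four-centre closure of an alkene onto a carbonyl group should be orbitally disfavoured. It thought that the weak electrophile would be only partly compensated by the alkene and by the hydroxyl support of the developing cation. On the position of the saddle point, the forecaster judged that one advanced bond and one lagging bond should place it centrally along the path.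

The calculation locates a transition state in which the reacting atoms form a ring of four atoms. For the carbon-carbon contact the optimised structure has a C3-C2 distance of 2.07 Å at the transition state, to be set beside a C3-C2 distance of 1.56 Å at the product end of the path. The blind forecast of 2.05 Å for C3-C2 at the transition state is 0.02 Å shorter than the calculated value and counts as a hit. The carbon-oxygen contact comes out as an O5-C7 distance of 1.96 Å, and the ring bond it becomes shows an O5-C7 distance of 1.43 Å at the product end of the path. On this second length, the blind forecast of 2.35 Å for O5-C7 at the transition state is 0.39 Å longer than the calculated value. The forecast that the carbon-oxygen contact would be longer than the carbon-carbon contact does not hold.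

The next question is how the path runs through this geometry. Here along the path the bonds change in one stage, and along the path C3-C2 and O5-C7 change together.

How high does this saddle point lie? As a convention, energies are given in electronic energy at ωB97M-V/def2-TZVP//B3LYP-D3(BJ)/def2-SVP in the gas phase, unless something else is named, and a barrier is counted from the separated molecules. At the level of the geometry itself the computed result is a barrier in electronic energy above the separated molecules at B3LYP-D3(BJ)/def2-SVP in the gas phase that comes to 51.2 kcal/mol. Splitting that height between the partners, it takes 21.7 kcal/mol of electronic energy to distort partner A into its transition-state shape at B3LYP-D3(BJ)/def2-SVP in the gas phase. The other molecule needs 18.6 kcal/mol of electronic energy to distort partner B into its transition-state shape at B3LYP-D3(BJ)/def2-SVP in the gas phase. The remaining term is an electronic interaction energy of 11.0 kcal/mol between the two distorted partners at the transition state at B3LYP-D3(BJ)/def2-SVP in the gas phase. The refined energy on the same geometry yields a barrier in electronic energy above the separated molecules at ωB97M-V/def2-TZVP//B3LYP-D3(BJ)/def2-SVP in the gas phase that comes to 53.8 kcal/mol. Concerning the barrier, the blind forecast of 38.0 kcal/mol for the barrier in electronic energy above the separated molecules at ωB97M-V/def2-TZVP//B3LYP-D3(BJ)/def2-SVP in the gas phase lies 15.8 kcal/mol under the calculated value.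

What remains is how far the bonding has come at the saddle point. For this purpose charges are IAO charges and bond orders are Wiberg bond orders in the IAO basis, at B3LYP-D3(BJ)/def2-SVP. In these terms the bond order of C3-C2 at the transition state, 0.38, and that of O5-C7, 0.34, are about the same. Relative to the whole change of each bond, C3-C2 stands at 41% of its change in bond order at the transition state, and O5-C7 stands at 36% of its change in bond order. On average the two forming bonds stand at 39% of their change in bond order. As to the place of the saddle point on the path, the blind forecast that the transition state would be central does not hold: the transition state is early.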